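Start with the frontier orbitals, and for those the two molecules need names: partner A is `C[C:9]#[N+:2][S-:7]`, which bears N2, S7 and C9, and partner B is `[O:4]=[CH:6]c1cccs1`, which bears O4 and C6. Partner A has the HOMO of partner A at -5.7 eV at B3LYP-D3(BJ)/def2-SVP and the LUMO of partner A at -0.2 eV at B3LYP-D3(BJ)/def2-SVP. Partner B has the HOMO of partner B at -7.1 eV at B3LYP-D3(BJ)/def2-SVP and the LUMO of partner B at -2.1 eV at B3LYP-D3(BJ)/def2-SVP. Which of the two cross pairings of frontier orbitals lies closer? The gap from the HOMO of partner B to the LUMO of partner A at B3LYP-D3(BJ)/def2-SVP, 6.9 eV, is larger than the gap from the HOMO of partner A to the LUMO of partner B at B3LYP-D3(BJ)/def2-SVP, 3.7 eV.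

Now the step itself, as drawn: `C[C:9]#[N+:2][S-:7].c1csc([CH:6]=[O:4])c1>>C[C:9]1=[N:2][S:7][C@H:6](c2cccs2)[O:4]1`. As drawn, from left to right, this step is a 1,3-dipolar cycloaddition of a nitrile sulfide to a carbonyl group.

Reading the structures: C9 carries the methyl group and is triply bonded to N2, and N2 is bonded to S7, the atom with the formal negative charge. In partner B, C6 is the aldehyde carbon, double-bonded to O4 and attached to the thiophene ring. C9-O4 and S7-C6 form. C9-N2 drops to a double bond, and O4-C6 drops to a single bond. The product carries a new five-membered ring.

Open questions for me: which way does charge move, how far have the new bonds come at the transition state, and what does it cost to get there? For charge and bond order, bond orders are Wiberg bond orders in the IAO basis and charges are IAO charges, at B3LYP-D3(BJ)/def2-SVP. On charge flow, partner A has given up 0.12 e of charge at the transition state, and partner B has taken up 0.12 e of charge at the transition state.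

Next, the geometry of the saddle point. The optimised structure has lengths of 1.89 Å for C9-O4 and 2.61 Å for S7-C6 at the transition state. To compare: a C9-O4 distance of 1.36 Å at the product end of the path and an S7-C6 distance of 1.88 Å. And the bond orders of the new bonds? The bond order of C9-O4 at the transition state, 0.35, and that of S7-C6, 0.34, are about the same. Among the bonds already present in the partners, the structure has a bond order of 2.20 for C9-N2 at the transition state and a bond order of 1.46 for O4-C6. How far along is all this? C9-O4 stands at 34% of its change in bond order, and S7-C6 stands at 37% of its change in bond order. This is an early transition state. Is there any intermediate stage on the way? The path has a single stage, with a synchronicity of 0.96 at the transition state.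

Energies now. The level is ωB97M-V/def2-TZVP//B3LYP-D3(BJ)/def2-SVP in the gas phase and the energies are given in electronic energy, unless something else is named; a barrier is counted from the complex of the two partners. What does it take to bend each partner into shape? The electronic distortion energy of partner B at B3LYP-D3(BJ)/def2-SVP in the gas phase, 5.2 kcal/mol, is smaller than that of partner A, 20.4 kcal/mol. Once distorted, the partners meet with an electronic interaction energy of -24.0 kcal/mol between the two distorted partners at the transition state at B3LYP-D3(BJ)/def2-SVP in the gas phase.

How high is the climb? The calculation gives a barrier of 13.4 kcal/mol in electronic energy above the complex of the two partners at ωB97M-V/def2-TZVP//B3LYP-D3(BJ)/def2-SVP in the gas phase. Where does the step end? The path closes with a reaction energy in electronic energy between the minima at the two ends of the path at ωB97M-V/def2-TZVP//B3LYP-D3(BJ)/def2-SVP in the gas phase that comes to -28.0 kcal/mol.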